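On seeing `C[N+:2](=[CH2:6])[N-:8]C(=O)C(F)(F)F.c1coc([C:3]#[CH:9])c1>>C[N:2]1[CH2:6][CH:9]=[C:3](c2ccco2)[N:8]1C(=O)C(F)(F)F`, the forecaster thought first of the trifluoroacetyl group on N8. The step drawn here, read from left to right, is a 1,3-dipolar cycloaddition of an azomethine imine to an alkyne. Partner A is `[CH2:6]=[N+:2](C)[N-:8]C(=O)C(F)(F)F`, which bears N2, C6 and N8, and partner B is `[CH:9]#[C:3]c1ccco1`, which bears C3 and C9. The product as drawn holds a five-membered ring. Two bonds form, C6-C9 and N8-C3, and the furan ring stays on C3.

The forecaster reasoned that the trifluoroacetyl group would pull electron density out of the nitrogen end of partner A. It reasoned that the methylene carbon C6 would then be the more electrophilic end. The furan ring on C3 was thought to enrich the alkyne and to put the largest nucleophilic coefficient on the terminal carbon C9. The forecaster concluded that C9 should attack C6 first and that N8 would trail toward C3. It expected the carbon-carbon bond to be clearly shorter than the nitrogen-carbon bond at the transition state.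

On the height of the barrier, the forecaster reasoned that the acyl group would reduce the nucleophilicity of N8 and that the alkyne would lack activation by an acceptor. It expected a large entropy cost from bringing two molecules together. The forecaster judged that the forming bonds would still be long and the alkyne only modestly bent. It thought that some charge would already have moved across, and it judged the transition state to be central.

Now to the calculation, starting with the frontier orbitals. On one side stand the HOMO of partner B at -6.2 eV at B3LYP-D3(BJ)/def2-SVP and the LUMO of partner A at -2.2 eV at B3LYP-D3(BJ)/def2-SVP. On the other stand the HOMO of partner A at -7.0 eV at B3LYP-D3(BJ)/def2-SVP and the LUMO of partner B at -0.9 eV at B3LYP-D3(BJ)/def2-SVP. The gap from the HOMO of partner B to the LUMO of partner A at B3LYP-D3(BJ)/def2-SVP, 3.9 eV, is smaller than the gap from the HOMO of partner A to the LUMO of partner B at B3LYP-D3(BJ)/def2-SVP, 6.1 eV.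

Next comes the geometry. The optimised saddle point has C6-C9 at 2.05 Å at the transition state. The forecast of 2.20 Å for C6-C9 is 0.15 Å longer than the calculated value and counts as a hit. Turning to the other new bond, the same structure has N8-C3 at 2.91 Å. The forecast of 2.50 Å for N8-C3 is 0.41 Å shorter than the calculated value. For comparison, the finished ring carries C6-C9 at 1.51 Å at the product end of the path and N8-C3 at 1.43 Å.

The charges are IAO charges and the bond orders are of Wiberg's kind, in the IAO basis, at B3LYP-D3(BJ)/def2-SVP. The saddle point has a C6-C9 bond order of 0.40 at the transition state, beside an N8-C3 bond order of 0.08. As drawn, C6-N2 drops to a single bond, and the triple bond C9-C3 ends up double. In the computed structure these two stand at a C6-N2 bond order of 1.37 and a C9-C3 bond order of 2.43. C6-C9 has made 40% of its change in bond order, and N8-C3 has made 8% of its change in bond order. The two forming bonds have made 24% of their change in bond order on average. The blind forecast that the transition state would be central does not hold: this is an early transition state. The path runs in two stages through a single transition state, with no minimum between them; along the path N8-C3 lags behind C6-C9.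

That leaves the energy, which is what decides whether anyone would want to run this. Unless something else is named, barriers are counted from the separated molecules and given in free energy (harmonic, 1 M), in the gas phase, at B3LYP-D3(BJ)/def2-TZVP//B3LYP-D3(BJ)/def2-SVP. Bending the molecules into shape costs something on each side. Partner A pays an electronic distortion energy of partner A of 10.3 kcal/mol at B3LYP-D3(BJ)/def2-SVP in the gas phase. Partner B pays an electronic distortion energy of partner B of 7.5 kcal/mol at B3LYP-D3(BJ)/def2-SVP in the gas phase. Set against these costs comes an electronic interaction energy of -16.4 kcal/mol between the two distorted partners at the transition state at B3LYP-D3(BJ)/def2-SVP in the gas phase. Over the full step, the calculation arrives at a -34.5 kcal/mol reaction energy between the separate, relaxed molecules of the two sides, in free energy (harmonic, 1 M) at B3LYP-D3(BJ)/def2-TZVP//B3LYP-D3(BJ)/def2-SVP in the gas phase.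

How high is the barrier itself? Keeping the structures of the saddle point and of the minima on both sides as B3LYP-D3(BJ)/def2-SVP gave them, the barrier in free energy (harmonic, 1 M) above the separated molecules in the gas phase is 13.6 kcal/mol at B3LYP-D3(BJ)/def2-SVP, 17.8 kcal/mol at M06-2X/6-31G(d), 21.6 kcal/mol at ωB97M-V/def2-TZVP, 20.2 kcal/mol at ωB97X-D/6-311+G(d,p) and 17.9 kcal/mol at B3LYP-D3(BJ)/def2-TZVP. The blind forecast of 27.0 kcal/mol for the barrier in free energy (harmonic, 1 M) above the separated molecules at B3LYP-D3(BJ)/def2-TZVP//B3LYP-D3(BJ)/def2-SVP in the gas phase lies 9.1 kcal/mol over the calculated value.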